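Let me see what sits on the reacting atoms. `FC(F)(F)[C:6](=[CH2:7])[CH-:8][N+:3]#[C:2]c1ccoc1>>FC(F)(F)[C:6]1=[CH:8][N:3]=[C:2](c2ccoc2)[CH2:7]1` C6 carries the trifluoromethyl group and is double-bonded to the methylene end, C7. C8 bears the negative charge and is bonded to C6 and to the cationic N3. N3 is triple-bonded to C2, and C2 carries the furan ring. So the two ends of this chain are C7 and C2. C2-C7 is the new bond. The product has a five-membered ring. C6-C7 drops to a single bond, and C8-C6 rises to a double bond. C2-N3 is triple on the left of the arrow and double on the right. As drawn, from left to right, this step is a 1,5-electrocyclisation of a C-vinyl nitrile ylide.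

Two questions are open. How high is the barrier to this closure? How far does that number differ from level to level?

I fix the structures now. The saddle point and the minima on both sides were optimised at B3LYP-D3(BJ)/def2-SVP, and every other level I use is a single point on those structures. The level is B3LYP-D3(BJ)/def2-SVP in the gas phase, the energies are given in electronic energy and a barrier is counted from the reactant at its lowest located minimum, unless something else is named. The calculation gives the closure a 13.3 kcal/mol barrier at B3LYP-D3(BJ)/def2-SVP in the gas phase, in electronic energy, above the reactant at its lowest located minimum. For the whole step I get a -42.2 kcal/mol reaction energy at B3LYP-D3(BJ)/def2-SVP in the gas phase, in electronic energy, between the reactant and the product, each at its lowest located minimum.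

I keep the structures and change the basis set. The closure now costs a 12.0 kcal/mol barrier at B3LYP-D3(BJ)/def2-TZVP//B3LYP-D3(BJ)/def2-SVP in the gas phase, in electronic energy, above the reactant at its lowest located minimum. The whole step comes with a -41.8 kcal/mol reaction energy at B3LYP-D3(BJ)/def2-TZVP//B3LYP-D3(BJ)/def2-SVP in the gas phase, in electronic energy, between the reactant and the product, each at its lowest located minimum. Set against B3LYP-D3(BJ)/def2-SVP, B3LYP-D3(BJ)/def2-TZVP//B3LYP-D3(BJ)/def2-SVP lowers the barrier, counted from the reactant at its lowest located minimum, by 1.3 kcal/mol; both barriers are in electronic energy in the gas phase.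

Now I keep that basis set and change the method. I take PBE0-D3(BJ)/def2-TZVP next. The closure costs a 10.9 kcal/mol barrier at PBE0-D3(BJ)/def2-TZVP//B3LYP-D3(BJ)/def2-SVP in the gas phase, in electronic energy, above the reactant at its lowest located minimum. The whole step comes with a -49.1 kcal/mol reaction energy at PBE0-D3(BJ)/def2-TZVP//B3LYP-D3(BJ)/def2-SVP in the gas phase, in electronic energy, between the reactant and the product, each at its lowest located minimum. Set against B3LYP-D3(BJ)/def2-SVP, PBE0-D3(BJ)/def2-TZVP//B3LYP-D3(BJ)/def2-SVP lowers the barrier, counted from the reactant at its lowest located minimum, by 2.4 kcal/mol; both barriers are in electronic energy in the gas phase.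

On to M06-2X/def2-TZVP. Here I get a 13.3 kcal/mol barrier at M06-2X/def2-TZVP//B3LYP-D3(BJ)/def2-SVP in the gas phase, in electronic energy, above the reactant at its lowest located minimum for the closure. For the whole step I get a -47.1 kcal/mol reaction energy at M06-2X/def2-TZVP//B3LYP-D3(BJ)/def2-SVP in the gas phase, in electronic energy, between the reactant and the product, each at its lowest located minimum. Set against B3LYP-D3(BJ)/def2-SVP, M06-2X/def2-TZVP//B3LYP-D3(BJ)/def2-SVP moves the barrier, counted from the reactant at its lowest located minimum, by 0.0 kcal/mol: the two values count as about the same; both barriers are in electronic energy in the gas phase.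

Two range-separated names remain, and I start with ωB97X-D/def2-TZVP. The closure costs an 11.4 kcal/mol barrier at ωB97X-D/def2-TZVP//B3LYP-D3(BJ)/def2-SVP in the gas phase, in electronic energy, above the reactant at its lowest located minimum. The whole step comes with a -50.1 kcal/mol reaction energy at ωB97X-D/def2-TZVP//B3LYP-D3(BJ)/def2-SVP in the gas phase, in electronic energy, between the reactant and the product, each at its lowest located minimum. Set against B3LYP-D3(BJ)/def2-SVP, ωB97X-D/def2-TZVP//B3LYP-D3(BJ)/def2-SVP lowers the barrier, counted from the reactant at its lowest located minimum, by 1.9 kcal/mol; both barriers are in electronic energy in the gas phase.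

I finish with ωB97M-V/def2-TZVP. The closure costs a 10.1 kcal/mol barrier at ωB97M-V/def2-TZVP//B3LYP-D3(BJ)/def2-SVP in the gas phase, in electronic energy, above the reactant at its lowest located minimum. The whole step comes with a -51.1 kcal/mol reaction energy at ωB97M-V/def2-TZVP//B3LYP-D3(BJ)/def2-SVP in the gas phase, in electronic energy, between the reactant and the product, each at its lowest located minimum. Set against B3LYP-D3(BJ)/def2-SVP, ωB97M-V/def2-TZVP//B3LYP-D3(BJ)/def2-SVP lowers the barrier, counted from the reactant at its lowest located minimum, by 3.2 kcal/mol; both barriers are in electronic energy in the gas phase.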